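`Cl[C:7]1=[CH:1]C[CH:8]=[CH:9]1.FC(F)(F)[CH:5]=[O:6]`

The diene `Cl[C:7]1=[CH:1]C[CH:8]=[CH:9]1` is a five-membered ring that carries chlorine on C7, next to the terminus C1; the other terminus, C8, bears only hydrogen. Its partner is an aldehyde whose carbonyl group is C5 and O6. In the cycloaddition `Cl[C:7]1=[CH:1]C[CH:8]=[CH:9]1.FC(F)(F)[CH:5]=[O:6]>>FC(F)(F)[C@@H:5]1[C@H:1]2C[C@H:8]([CH:9]=[C:7]2Cl)[O:6]1` two bonds form, C1-C5 and C8-O6, and the reacting atoms make a ring of six atoms at an endo transition state. The one thing that is changed sits directly on C5, an atom that gains a bond: a trifluoromethyl group in `O=CC(F)(F)F`, a methyl group in `CC=O`.

From the structures, the forecaster reasoned that the diene gives electron density to the carbonyl group. It reasoned that the barrier would go down as the carbonyl carbon becomes more electrophilic. The methyl group was thought to be a weak donor that should leave the aldehyde sluggish. The three fluorines were expected to pull density away through the single bonds, and this should make C5 much more ready to accept density from C1. The forecaster concluded that the trifluoromethyl member would have the lower barrier by a clear margin.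

For all energies that come next, the level is ωB97M-V/def2-TZVP//B3LYP-D3(BJ)/def2-SVP in the gas phase and the energies are given in electronic energy, unless something else is named; a barrier is counted from the separated molecules. On the order of the two members, the blind forecast that the trifluoromethyl member would have the lower barrier holds: the barrier in electronic energy above the separated molecules at ωB97M-V/def2-TZVP//B3LYP-D3(BJ)/def2-SVP in the gas phase for the trifluoromethyl member, 10.9 kcal/mol, is lower than that for the methyl member, 20.2 kcal/mol. In the calculation the barrier in electronic energy above the separated molecules at ωB97M-V/def2-TZVP//B3LYP-D3(BJ)/def2-SVP in the gas phase of the trifluoromethyl member lies 9.3 kcal/mol below that of the methyl member. As to the size of the gap, the blind forecast of 6.0 kcal/mol for the gap by which the trifluoromethyl member would lie below the other, both barriers taken in electronic energy above the separated molecules at ωB97M-V/def2-TZVP//B3LYP-D3(BJ)/def2-SVP in the gas phase, came out 3.3 kcal/mol too small.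

The two saddle points can now be set side by side, bond by bond. For what is said about the progress of a bond, by bond order is meant the Wiberg bond order in the IAO basis, at B3LYP-D3(BJ)/def2-SVP. The changed group stands on C5, and the bond to ask about at once is C1-C5. The comparison finds that the two members are about the same in the C1-C5 distance and the mean share of their change in bond order that the two forming bonds have made, all at the transition state. The remaining forming bond is C8-O6, at the oxygen end of the carbonyl group. Here C8-O6 at the transition state of the trifluoromethyl member, 2.18 Å, is longer than that bond at the transition state of the methyl member, 2.05 Å. Within each member, at the transition state of the trifluoromethyl member, C8-O6 is less advanced than C1-C5, and C1-C5 is further along than C8-O6 at the transition state of the methyl member. On how evenly the bonds change, the synchronicity at the transition state of the trifluoromethyl member, 0.71, is smaller than that at the transition state of the methyl member, 0.82. Along the path, the transition state is central in both members. At the end of the step, the reaction energy in electronic energy between the separate, relaxed molecules of the two sides at ωB97M-V/def2-TZVP//B3LYP-D3(BJ)/def2-SVP in the gas phase for the trifluoromethyl member, -19.9 kcal/mol, is lower than that for the methyl member, -12.0 kcal/mol. Which C8-O6 distance goes with which barrier?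

In this pair the lower barrier in electronic energy above the separated molecules at ωB97M-V/def2-TZVP//B3LYP-D3(BJ)/def2-SVP in the gas phase goes with the longer C8-O6 distance at the transition state.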